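What did the forecaster have to go on? Only the drawn structures, the list of bonds that change, and the method to be used. No energy, no length and no bond order was in view.

The reactant is `[H]/N=[C:9]1/[CH2:4][O:7][N:6](C)[CH2:2]1`, a five-membered ring. Going round it, one meets C9, C4, O7, N6 and C2. C9 carries the exocyclic imine nitrogen, and N6 carries a methyl group. The products are `[CH2-:4]/[O+:7]=[N:6]\C` and `[CH2:2]=[C:9]=N`. To get there, C4-C9 breaks and C2-N6 breaks. The atoms C4, O7 and N6 leave as one fragment, drawn with a negative formal charge on C4 and a positive one on O7. The atoms C2 and C9 leave with the imine nitrogen as the other fragment.

How would one place the saddle point from that alone? The forecaster reasoned that the three-atom fragment is poorly stabilised, with its negative charge on a carbon next to a positively charged oxygen. It reasoned that the products should therefore lie high above the ring. From this the forecaster concluded that the transition state should be late, with both breaking bonds already long. The forecaster thought the carbon-carbon bond would be the more stretched of the two, and that the carbon-nitrogen bond would be shorter though also largely broken. For the barrier, the forecaster argued that a ring opening to an unstabilised dipole should be thermally demanding, and it guessed a value typical of such reactions.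

What has to be known first is the geometry. The ring starts with C4-C9 measuring 1.52 Å at the reactant end of the path and C2-N6 measuring 1.46 Å. How long is the carbon-carbon bond at the top of the path? The optimised saddle point has C4-C9 measuring 2.27 Å at the transition state. The forecast of 2.30 Å for C4-C9 was 0.03 Å too long, which counts as a hit. And the bond to nitrogen? There the calculation finds C2-N6 measuring 2.48 Å. On this second distance, the forecast of 2.15 Å for C2-N6 was 0.33 Å too short.

Lengths alone do not say how much bonding remains, and for that a definition is needed: by bond order is meant the Wiberg bond order in the IAO basis, by charge the IAO charge, at B3LYP-D3(BJ)/def2-SVP. What remains is a C4-C9 bond order of 0.27 at the transition state and a C2-N6 bond order of 0.25. Side by side, the bond order of C4-C9 at the transition state, 0.27, and that of C2-N6, 0.25, are about the same. The bonds that stay show a C4-O7 bond order of 1.27 at the transition state and a C2-C9 bond order of 1.62. How far along is the cleavage, then? In the computed bond orders, the two breaking bonds have made 74% of their change in bond order on average. As to where the saddle point lies on the path, the blind forecast that the transition state would be late holds: the saddle point is late.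

Does charge collect on the atoms of the breaking bonds? For the methylene carbon the calculation has C2 with a charge of -0.19 e at the reactant end of the path and C2 with a charge of -0.38 e at the transition state.

The remaining question is how high the path runs. A convention comes before any energy: what follows is electronic energy at ωB97M-V/def2-TZVP on geometries from B3LYP-D3(BJ)/def2-SVP in the gas phase wherever nothing else is named, with each barrier counted from the minimum at the reactant end of the path. Between the two ends lies a 79.7 kcal/mol reaction energy in electronic energy between the minima at the two ends of the path at ωB97M-V/def2-TZVP//B3LYP-D3(BJ)/def2-SVP in the gas phase. Does the height depend on the functional? With the saddle point and the minima on both sides kept as optimised at B3LYP-D3(BJ)/def2-SVP, the barrier in electronic energy above the minimum at the reactant end of the path in the gas phase comes to 85.2 kcal/mol at B3LYP-D3(BJ)/def2-SVP, 92.0 kcal/mol at M06-2X/def2-TZVP and 93.9 kcal/mol at ωB97M-V/def2-TZVP. Set against that number, the blind forecast of 52.0 kcal/mol for the barrier in electronic energy above the minimum at the reactant end of the path at ωB97M-V/def2-TZVP//B3LYP-D3(BJ)/def2-SVP in the gas phase was 41.9 kcal/mol too low.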